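Take the reaction as drawn, `CO[CH:1]=[C:2]=O.CC(Cl)=[C:5]=[O:4]>>CO[C@H:1]1[C:2](=O)[O:4]/[C:5]1=C(\C)Cl`, and look at what sits on the reacting atoms. On your left you have a ketene whose end carbon, C1, carries a methoxy group and one hydrogen; its central carbon, C2, carries the ketene oxygen. Beside it stands a second ketene, and here the end carbon has no label: it carries a chlorine and a methyl group. Its central carbon is C5, and its oxygen is O4. Which atoms of this second molecule take part in the new bonds? C5 and O4, the two labelled atoms at its oxygen end.

The step drawn here, read from left to right, is a [2+2] cycloaddition of two ketenes to a 4-alkylidene beta-lactone (the diketene type).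

Now follow the labels, and you can write down the changes yourself. What does C1 meet? It meets C5, and the new bond C1-C5 forms. What does C2 meet? It meets O4, and the new bond C2-O4 forms. Two further bonds change. C1-C2, drawn double in the methoxy ketene, drops to a single bond. C5-O4, drawn double in the chlorinated ketene, drops to a single bond too.

What do you have in the product? You have a new four-membered ring of C1, C2, O4 and C5. C1 now bears the methoxy group and its hydrogen, and it is drawn as a stereocentre. C2 is a carbonyl carbon, O4 is the ring oxygen, and C5 holds a double bond out of the ring to the carbon with the chlorine and the methyl group.

Geometries from B3LYP-D3(BJ)/def2-SVP; on them electronic energies in the gas phase, barriers from the separated molecules. +2.8 kcal/mol: by so much this step's barrier moves from B3LYP-D3(BJ)/def2-SVP, 7.2 kcal/mol, to B3LYP-D3(BJ)/def2-TZVP, 10.0 kcal/mol. In its class, 266 steps computed alike, the same change comes to +2.5 kcal/mol in the median and to between +1.2 kcal/mol and +3.4 kcal/mol in eight of ten: this step lies inside that span. What to allow for on a next step of this class computed alike: 1.3 kcal/mol around the barrier at B3LYP-D3(BJ)/def2-SVP with the class's median added, as in eight of ten or more of these steps. Held against this step: the sum, 9.7 kcal/mol, lies 0.3 kcal/mol from the barrier at B3LYP-D3(BJ)/def2-TZVP, 10.0 kcal/mol: inside the allowance.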